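A trifluoromethyl group and a phenyl group sit on reacting atoms in this drawing: `FC(F)(F)[C:5](=[CH2:8])[N-:3][N+:6]#[C:4]c1ccccc1>>FC(F)(F)[C:5]1=[N:3][N:6]=[C:4](c2ccccc2)[CH2:8]1`. As drawn, from left to right, this step is a 1,5-electrocyclisation of an N-vinyl nitrile imine.

The reactant is an open chain, and its one ring is that of the phenyl group. C5 carries the trifluoromethyl group and is double-bonded to C8, a methylene end with two hydrogens and no other substituent. The third bond of C5 goes to N3, which has a formal negative charge and bears no hydrogen. N3 is singly bonded to N6, which has a formal positive charge. N6 is triple-bonded to C4, and C4 carries the phenyl group. The chain of reacting atoms runs C8, C5, N3, N6, C4, with a carbon at each end.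

Four bonds change. C4-C8 forms and joins the two ends of the chain. N3-C5 rises to a double bond. C5-C8 drops to a single bond. C4-N6 is drawn triple in the reactant and double in the product. The bond between the two nitrogens is drawn single on both sides, and the product is drawn with no formal charges. The product has one new ring of five atoms, with two neighbouring nitrogens in it; C5 keeps the trifluoromethyl group, C4 keeps the phenyl group, and C8 is a ring methylene between them.

Electronic energies in the gas phase, barriers from the reactant at its lowest located minimum; both levels on geometries from B3LYP-D3(BJ)/def2-SVP. From B3LYP-D3(BJ)/def2-SVP to B3LYP-D3(BJ)/def2-TZVP this step's barrier goes from 19.3 kcal/mol to 17.5 kcal/mol: by -1.8 kcal/mol. Over 52 steps of the class, computed alike, that change has a median of -1.1 kcal/mol; its middle eight tenths run from -1.4 kcal/mol to -0.9 kcal/mol: this step lies under the lower end of that span. A next step of this class computed alike: its barrier at B3LYP-D3(BJ)/def2-SVP plus the class's median, give or take 0.3 kcal/mol, is what to expect at B3LYP-D3(BJ)/def2-TZVP: it held in eight of ten or more of these steps. For this step the sum did not come within the allowance: 18.2 kcal/mol, 0.7 kcal/mol from its barrier at B3LYP-D3(BJ)/def2-TZVP; taken as it is, the barrier at B3LYP-D3(BJ)/def2-SVP misses that at B3LYP-D3(BJ)/def2-TZVP by 1.8 kcal/mol; this step is itself among the 52 steps counted.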